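How high is the barrier of this step, and what margin should I keep when I estimate it for a further step of its class?

Start with the groups that the drawing puts on the reacting atoms: `[N-:2]=[N+:1]=[O:7].C/[CH:8]=[CH:5]/OC(F)(F)F>>C[C@@H:8]1[O:7][N:1]=[N:2][C@H:5]1OC(F)(F)F`. The step drawn here, read from left to right, is a 1,3-dipolar cycloaddition of nitrous oxide to an alkene. The alkene is `C/[CH:8]=[CH:5]/OC(F)(F)F`, with its double bond between C8 and C5. C8 carries a methyl group and a hydrogen, while C5 carries a hydrogen and a trifluoromethoxy group, attached through its oxygen. The methyl and trifluoromethoxy groups are drawn trans across the double bond. Nitrous oxide, `[N-:2]=[N+:1]=[O:7]`, is a chain of three atoms: N2 at one end with a formal negative charge, N1 in the middle with a formal positive charge, and O7 at the other end. Two bonds form, O7-C8 and N2-C5. C8-C5 drops to a single bond, and O7-N1 drops to a single bond as well. New in the product, `C[C@@H:8]1[O:7][N:1]=[N:2][C@H:5]1OC(F)(F)F`, is a five-membered ring in which C8 keeps its methyl group and now bears O7, and C5 keeps its trifluoromethoxy group and now bears N2.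

In this class two molecules meet at the saddle point; its barriers here are measured from the separated molecules, at B3LYP-D3(BJ)/def2-SVP, gas phase, on that level's own geometries and harmonic frequencies. To the electronic barrier is added the change in zero-point energy, the energy that a molecule's vibrations keep even at absolute zero. A barrier of 28.6 kcal/mol with zero-point energy stands beside this step's electronic barrier of 27.6 kcal/mol: the correction is +1.0 kcal/mol. Among 284 steps of this class the correction runs from +0.7 kcal/mol to +1.2 kcal/mol in four cases of five, with +1.0 kcal/mol as its median; the step told here lies inside that range. The electronic barrier of a further step, raised by 1.0 kcal/mol, estimates the barrier with zero-point energy; the margin, 0.3 kcal/mol, was enough for at least four in five counted steps. Checked on this step itself: 28.6 kcal/mol from the rule, 28.6 kcal/mol from the calculation, a distance of 0.0 kcal/mol, inside the margin.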